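At the reactant end of the path there are two separate molecules, each with its bonds as drawn. As a synthetic chemist I read the scheme the way I read any other, atom by atom: `C[N:3]=[N+:4]=[N-:8].CS(=O)(=O)[C:6](C)=[CH2:5]>>CS(=O)(=O)[C@:6]1(C)[N:8]=[N:4][N:3](C)[CH2:5]1`. As drawn, from left to right, this step is a 1,3-dipolar cycloaddition of an azide to an alkene.

Start with the azide, `C[N:3]=[N+:4]=[N-:8]`. A methyl group sits on N3, N3 is joined to N4, and N4 is joined to the terminal nitrogen N8. The formal charges are plus on N4 and minus on N8. Now the alkene, `CS(=O)(=O)[C:6](C)=[CH2:5]`. C5 is a methylene end, double-bonded to C6, and C6 carries a methyl group and a methylsulfonyl group.

Two bonds form: N3-C5 and N8-C6. They tie N3 to the methylene end and N8 to the carbon with the sulfonyl group. In the product as drawn, N3, N4, N8, C6 and C5 make a ring of five atoms. C5-C6 drops to a single bond, and N3-N4 drops to a single bond. The formal charges are gone from the drawing. C6 is now a stereocentre holding the methyl group, the sulfonyl group, N8 and C5. Every atom on the left of the arrow stands on the right.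

What I want from the calculation are heights and positions along this path. What follows is electronic energy at B3LYP-D3(BJ)/def2-SVP in the gas phase, with each barrier counted from the complex of the two partners, wherever nothing else is named. By bond order is meant the Wiberg bond order in the IAO basis. N3 and C5 are one pair of atoms to watch, N8 and C6 the other. For these two pairs, 27% of the way along the stretch of the path in which the bonds change, the electronic energy at B3LYP-D3(BJ)/def2-SVP in the gas phase lies 17.6 kcal/mol above the complex of the two partners; N3-C5 measures 2.24 Å (bond order 0.20), N8-C6 measures 2.40 Å (0.16).

Where does the transition state lie? The transition state lies at 41% of the stretch of the path in which the bonds change. How far have the bond changes come there? Judged by how far the bond changes have come at the transition state, 34% on average (under 40% early, over 60% late), the transition state is early; the per cent of the stretch says where it lies on the way, which is another measure. How high does the path stand at the transition state? The calculation gives a 19.6 kcal/mol barrier above the complex of the two partners, in electronic energy at B3LYP-D3(BJ)/def2-SVP in the gas phase. Next to that figure stands a 22.6 kcal/mol barrier above the complex of the two partners, in electronic energy at ωB97M-V/def2-TZVP//B3LYP-D3(BJ)/def2-SVP in the gas phase. The path has a single stage.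

Beyond the saddle point, for N3 with C5 and N8 with C6, 96% of the way along the stretch of the path in which the bonds change, the electronic energy at B3LYP-D3(BJ)/def2-SVP in the gas phase lies 14.5 kcal/mol below the complex of the two partners; N3-C5 measures 1.52 Å (bond order 0.94), N8-C6 measures 1.66 Å (0.88). The point at 96% of that stretch is not the path's end: its energy stands 9.3 kcal/mol above the minimum at the product end of the path. The step comes with a reaction energy that comes to -23.8 kcal/mol between the minima at the two ends of the path, in electronic energy at B3LYP-D3(BJ)/def2-SVP in the gas phase.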